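Start with the groups in `C[Si:1](C)(C)[CH2:5][C:6](C=O)=[O:9]>>C[Si:1](C)(C)[O:9][C:6](C=O)=[CH2:5]`. On the left, Si1 carries three methyl groups, and its fourth bond goes to C5. C5 is a methylene carbon with two hydrogens, and its other neighbour is C6. C6 is a ketone carbon: it holds O9 by a double bond, and its remaining single bond goes to an aldehyde carbon. The reactant is a keto aldehyde, with its two carbonyl groups on neighbouring carbons and the trimethylsilyl group on the methylene carbon next to the ketone. As drawn, from left to right, this step is a 1,3-shift of a silyl group from carbon to oxygen.

Si1, C5, C6 and O9 are the four reacting atoms, and in the reactant they form an open chain, running from Si1 through C5 and C6 to O9. Neither molecule has a ring, neither carries a formal charge, and both sides hold the same atoms. Si1-O9 forms and Si1-C5 breaks. C5-C6 rises to a double bond. C6-O9 drops to a single bond. The three methyl groups stay on Si1, the two hydrogens stay on C5, and the aldehyde group stays on C6, its own carbon-oxygen double bond drawn the same on both sides. The product is a silyl enol ether: O9 now bears Si1 and C6, and C5 is a methylene end doubly bonded to C6.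

Barriers from the reactant at its lowest located minimum, in electronic energy, in the gas phase, on geometries optimised at B3LYP-D3(BJ)/def2-SVP. Between B3LYP-D3(BJ)/def2-SVP and B3LYP-D3(BJ)/def2-TZVP this step's barrier moves by -1.5 kcal/mol: from 37.1 kcal/mol to 35.6 kcal/mol. In its class, 118 steps computed alike, the same change comes to -1.6 kcal/mol in the median and to between -2.1 kcal/mol and -1.2 kcal/mol in eight of ten: this step lies inside that span. The barrier at B3LYP-D3(BJ)/def2-SVP with the class's median added came within 0.5 kcal/mol of the barrier at B3LYP-D3(BJ)/def2-TZVP in eight of ten or more of these steps: allow for as much on a next step of the class. On this step itself 37.1 kcal/mol with the median added gives 35.5 kcal/mol, 0.1 kcal/mol from the 35.6 kcal/mol at B3LYP-D3(BJ)/def2-TZVP: within that allowance; without the median added the miss is 1.5 kcal/mol; this step is one of the 118 steps counted.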